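Visible to the forecaster were the structures, the bonds that change, the level and the medium; hidden were all the numbers of the calculation. The reaction as drawn is `Cl/[C:5]([CH:7]=[CH2:4])=[CH:3]\CCC/[CH:8]=[CH:6]/Cl>>Cl[C:5]1=[CH:7][CH2:4][C@H:6](Cl)[C@H:8]2CCC[C@@H:3]12`. As drawn, from left to right, this step is an intramolecular Diels-Alder reaction. Read along the open chain of the reactant, C4 is a methylene end joined to C7, and C7 is joined to C5, which bears a chlorine. C5 is double-bonded to C3, and C3 carries a tether of three methylene groups. The tether leads to C8, which is double-bonded to C6, and C6 bears the second chlorine. Two bonds form, C3-C8 and C4-C6. C4-C7, C5-C3 and C6-C8 drop to single bonds, and C7-C5 rises to a double bond. The product holds a six-membered ring with both chlorines and one double bond, fused to a five-membered ring that contains the three methylene groups of the tether.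

The forecaster judged that neither partner was strongly activated. It reasoned that the chlorinated alkene would be a weak dienophile and that the chlorine on the inner carbon C5 would perturb the four-carbon unit only mildly. The tether would also have to pay for folding, and the forecaster concluded that the barrier would sit somewhat below that of an unactivated intermolecular case. For the two partial bonds, different lengths were expected. The forecaster reasoned that the tether would hold C3 and C8 close and that C3-C8 would be the shorter bond. It argued that bonding at the chlorine-bearing carbon C6 would lag and that C4-C6 would be the longer one. Two pi bonds would become two sigma bonds, and the product should be much the more stable side. Two partial bonds at ordinary distances for a concerted cycloaddition should mean a transition state neither notably early nor late, and the forecaster concluded that it would be central.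

The calculation now takes over. Energies are given in free energy (low modes after Grimme, 1 atm) at ωB97M-V/def2-TZVP//B3LYP-D3(BJ)/def2-SVP in the gas phase and a barrier is counted from the reactant at its lowest located minimum, unless something else is named. For the height of this step, the barrier in free energy (low modes after Grimme, 1 atm) above the reactant at its lowest located minimum in the gas phase, always with the saddle point and the minima on both sides as optimised at B3LYP-D3(BJ)/def2-SVP, comes to 27.2 kcal/mol at B3LYP-D3(BJ)/def2-SVP, 26.6 kcal/mol at B3LYP-D3(BJ)/6-31G(d), 29.1 kcal/mol at M06-2X/6-311+G(d,p), 31.6 kcal/mol at ωB97X-D/6-311+G(d,p) and 30.8 kcal/mol at ωB97M-V/def2-TZVP. The blind forecast of 29.0 kcal/mol for the barrier in free energy (low modes after Grimme, 1 atm) above the reactant at its lowest located minimum at ωB97M-V/def2-TZVP//B3LYP-D3(BJ)/def2-SVP in the gas phase came out 1.8 kcal/mol too low, which counts as a hit. The step as a whole comes with a -36.2 kcal/mol reaction energy in free energy (low modes after Grimme, 1 atm) between the reactant and the product, each at its lowest located minimum at ωB97M-V/def2-TZVP//B3LYP-D3(BJ)/def2-SVP in the gas phase. With a medium around the molecule, going from the gas phase to the SMD (solvation model based on density) continuum model of acetonitrile at B3LYP-D3(BJ)/def2-SVP, in electronic energy, moves the barrier, counted from the reactant at its lowest located minimum, by 0.1 kcal/mol: the two values count as about the same. For the other solvent, going from the gas phase to the SMD (solvation model based on density) continuum model of toluene at B3LYP-D3(BJ)/def2-SVP, in electronic energy, moves the barrier, counted from the reactant at its lowest located minimum, by 0.0 kcal/mol: the two values count as about the same.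

The geometry comes next. For what follows, the charges are IAO charges and the bond orders are of Wiberg's kind, in the IAO basis, at B3LYP-D3(BJ)/def2-SVP. The saddle point carries a cis ring fusion. The path has a single stage, and along the path C3-C8 and C4-C6 change together. The new bond at the tether's end shows C3-C8 measuring 2.22 Å at the transition state, set beside C3-C8 measuring 1.55 Å at the product end of the path. The blind forecast of 2.15 Å for C3-C8 at the transition state came out 0.07 Å too short, which counts as a hit. Its partner bond shows C4-C6 measuring 2.26 Å, set beside C4-C6 measuring 1.52 Å at the product end of the path. The blind forecast of 2.40 Å for C4-C6 at the transition state came out 0.14 Å too long, which counts as a hit. In terms of electron sharing, the bond order of C4-C6 at the transition state, 0.35, and that of C3-C8, 0.35, are about the same. Along the four-carbon unit the optimised structure has a bond order of 1.52 for C4-C7 at the transition state, a bond order of 1.35 for C7-C5 and a bond order of 1.45 for C5-C3. The alkene partner has a bond order of 1.50 for C6-C8. On the position of the saddle point along the path, on average the two forming bonds stand at 36% of their change in bond order. The blind forecast that the transition state would be central does not hold: this is an early transition state.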